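`C[C:6](C)=[N+:1](CC#N)[B-:7](F)(F)[CH2:2][CH:9]=[CH2:4]`

You need to make C4-C6 and break C2-B7 here: `C[C:6](C)=[N+:1](CC#N)[B-:7](F)(F)[CH2:2][CH:9]=[CH2:4]>>C[C:6](C)([CH2:4][CH:9]=[CH2:2])[N:1](CC#N)[B:7](F)F`. As drawn, from left to right, this step is a transfer of the allyl group from boron to the imine carbon within the adduct of an allylborane with an imine, over a ring of six, giving an aminoborane. What is the reactant, then? B7 carries two fluorine atoms, N1 and the allyl chain, which it holds through the methylene carbon C2, and the drawing gives B7 a formal minus charge and N1 a formal plus charge. N1 also bears a cyanomethyl group and a double bond to C6, and C6 carries two methyl groups. The allyl chain runs from C2 through C9 to its terminal carbon C4, with C4 and C9 doubly bonded. What happens along that chain? C4-C9 drops to a single bond and C9-C2 rises to a double bond, leaving C2 as the terminal methylene carbon. On the nitrogen side, N1-C6 drops to a single bond. And the product? C6 has four neighbours: two methyl carbons, N1 and C4. N1 has three: C6, the cyanomethyl carbon and B7. B7 also has three: N1 and its two fluorine atoms. Both B7 and N1 are formally neutral in the product. A solvent model enters by single points alone, on the geometries optimised in the gas phase; the zero of every barrier is the reactant at its lowest located minimum; all barriers rest on electronic energies from B3LYP-D3(BJ)/def2-SVP. For this step a barrier of 8.3 kcal/mol in the gas phase stands beside one of 9.8 kcal/mol in a conductor-like polarizable continuum model of toluene; the shift with the change of medium is +1.5 kcal/mol. Taking the 81 counted steps of the class together, a median shift of +1.2 kcal/mol is found, and a span of +0.5 kcal/mol to +1.8 kcal/mol for eight of ten; this step belongs to those counted and lies within that span. For a further step that belongs to this class, to get the barrier in the conductor-like model of toluene, add 1.2 kcal/mol to the one in the gas phase, plus or minus 0.7 kcal/mol, the farthest that the span runs from its median; such a margin leaves the continuum model's own error aside; the margin of this class is larger than half of its median shift (0.7 kcal/mol against 1.2 kcal/mol): in eight of ten counted steps the barrier shifts the same way, by +0.5 kcal/mol at one end and +1.8 kcal/mol at the other. Taking this step as the case, 8.3 kcal/mol plus 1.2 kcal/mol is 9.5 kcal/mol; computed in the conductor-like model of toluene, the barrier is 9.8 kcal/mol, a distance of 0.3 kcal/mol, inside the margin; without the 1.2 kcal/mol of the rule the gap is 1.5 kcal/mol.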